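The bonds to be made and broken are read from the labelled reaction `C[N-:7][N+:1]#[C:4]c1ccc(F)cc1.C=[C:9]=[CH2:8]>>C=[C:9]1[C:4](c2ccc(F)cc2)=[N:1][N:7](C)[CH2:8]1`. The step drawn here, read from left to right, is a 1,3-dipolar cycloaddition of a nitrile imine to an alkene. Two bonds form, C4-C9 and N7-C8, and neither reactant loses an atom. The nitrile imine is a chain of three heavy atoms, C4, N1 and N7, with a triple bond between C4 and N1 and a single bond between N1 and N7. N1 carries the formal positive charge and N7 the formal negative one. C4 bears a phenyl ring with fluorine para to it, and N7 bears a methyl group. The partner is allene, three carbons in a row joined by two double bonds. C9 is its central carbon and C8 one of its two methylene ends. C9-C8 drops to a single bond. C4-N1 is drawn as a double bond in the product. The product is a five-membered ring of C4, N1, N7, C8 and C9 with no formal charges. In it C8 is a methylene carbon bonded to N7, and C9 carries an exocyclic methylene group, the other end of the allene. The structures are the gas-phase ones throughout, and a solvent model is laid on them in single-point calculations; the zero of every barrier is the separated molecules; the barriers told here are electronic energies, all at B3LYP-D3(BJ)/def2-SVP. From the gas phase to a conductor-like polarizable continuum model of toluene this step's barrier goes from 5.5 kcal/mol to 6.4 kcal/mol; the shift with the change of medium is +0.9 kcal/mol. Across the 217 steps counted in this class, the same change of medium shifts the barrier by +1.2 kcal/mol in the median, and by +0.8 kcal/mol to +1.7 kcal/mol in eight of ten; this step, itself counted, lies within that span. Turning to a further step of this class, add 1.2 kcal/mol to the value in the gas phase, and the result estimates that step's barrier in the conductor-like model of toluene; that estimate has a margin of 0.5 kcal/mol, the span's greatest distance from the median; what the margin covers is the shift's spread among the counted steps, not a model's error. Worked through for this step, 5.5 kcal/mol plus 1.2 kcal/mol equals 6.7 kcal/mol, beside 6.4 kcal/mol computed in the conductor-like model of toluene; the two lie 0.3 kcal/mol apart, inside the margin; the barrier in the gas phase, left as it is, lies 0.9 kcal/mol from the value computed in the conductor-like model of toluene.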